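`c1ccc(O[C:7](/[CH:9]=[CH:6]\[CH:1]=[CH2:2])=[CH2:8])cc1`

What does exchanging the group on C7 do to the barrier of this ring closure? The phenoxy member runs as `c1ccc(O[C:7](/[CH:9]=[CH:6]\[CH:1]=[CH2:2])=[CH2:8])cc1>>c1ccc(O[C:7]2=[CH:9][CH:6]=[CH:1][CH2:2][CH2:8]2)cc1`. The 4-cyanophenyl member goes from `C=C/C=C\C(=C)c1ccc(C#N)cc1` to `N#Cc1ccc(C2=CC=CCC2)cc1`. Both products carry a six-membered ring.

Before judging any effect, a careful reader has to see where the change sits. C2-C8 forms. C7-C8 drops to a single bond, and C9-C7 rises to a double bond. C1-C6 rises to a double bond, while C2-C1 and C6-C9 each drop to a single bond. The varied group therefore stands on an atom whose two carbon-carbon bonds in the chain both change, and right next to C8, one end of the new bond. In the phenoxy member an oxygen joins C7 to the phenyl ring; in the 4-cyanophenyl member a ring carbon is bonded to C7 directly.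

Three things have to be known: how high each barrier is, what each transition state looks like, and where each step ends. Any count of energies needs a convention, and here unless something else is named, an energy here is an electronic energy at ωB97M-V/def2-TZVP on geometries from B3LYP-D3(BJ)/def2-SVP in the gas phase, and a barrier is counted from the reactant at its lowest located minimum. On the barrier itself, going from the phenoxy member to the 4-cyanophenyl member lowers the barrier in electronic energy above the reactant at its lowest located minimum at ωB97M-V/def2-TZVP//B3LYP-D3(BJ)/def2-SVP in the gas phase by 2.3 kcal/mol, from 29.3 kcal/mol to 27.0 kcal/mol.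

A pair of barriers says nothing yet about the saddle points, so the new bond comes next. How long is C2-C8 in each member? C2-C8 at the transition state of the phenoxy member, 2.27 Å, and that bond at the transition state of the 4-cyanophenyl member, 2.27 Å, are about the same.

And where on the path does each saddle point stand? Bond orders are Wiberg bond orders in the IAO basis, at B3LYP-D3(BJ)/def2-SVP, and on that measure the transition state is central in both members.

Where does each step end? The reaction energy in electronic energy between the separate, relaxed molecules of the two sides at ωB97M-V/def2-TZVP//B3LYP-D3(BJ)/def2-SVP in the gas phase for the phenoxy member, -21.7 kcal/mol, is higher than that for the 4-cyanophenyl member, -22.9 kcal/mol.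

One check remains. The barrier in electronic energy above the reactant at its lowest located minimum at B3LYP-D3(BJ)/def2-SVP in the gas phase for the 4-cyanophenyl member, 23.8 kcal/mol, is lower than that for the phenoxy member, 26.9 kcal/mol.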